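`CC(=O)/[CH:9]=[N+:6](/C)[O-:5].CO[CH:4]=[CH2:1]>>CO[C@@H:4]1[O:5][N:6](C)[C@@H:9](C(C)=O)[CH2:1]1`

`CC(=O)/[CH:9]=[N+:6](/C)[O-:5].N#CC[CH:4]=[CH2:1]>>CC(=O)[C@@H:9]1[N:6](C)[O:5][C@@H:4](CC#N)[CH2:1]1`

Taken from left to right as drawn, the one reaction is a 1,3-dipolar cycloaddition of a nitrone to an alkene and so is the other.

The methoxy member and the cyanomethyl member share one left-hand molecule, the nitrone, and one kind of alkene end. In the nitrone, C9 is double-bonded to N6, which carries a formal positive charge, a methyl group and O5, an oxygen with a formal negative charge; C9 also bears an acetyl group. Each alkene has a double bond C1-C4, with C1 as an unsubstituted methylene end and the varied group on C4. The right-hand side of each reaction is one neutral molecule with a five-membered ring of the atoms C1, C4, O5, N6 and C9. Two bonds form, C9-C1 and O5-C4. C9-N6 drops to a single bond, and so does C1-C4, and the formal charges on N6 and O5 are gone. The one group that is changed sits on C4 on both sides, and C4 is an atom whose bonds change. In the methoxy member its oxygen is attached directly to C4, and on the right-hand side C4 then carries two oxygens, O5 and the methoxy oxygen. In the cyanomethyl member a methylene carbon is attached to C4, and the cyano group stands on that methylene, one atom further off.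

Both reaction energies are defined alike: the difference between the separate, relaxed molecules of the two sides, with the left-hand side subtracted; neither the kind of energy nor the medium changes: each number is an electronic reaction energy in the gas phase; lower means more negative or less positive, and a lower member is named only where the two differ by more than 1.0 kcal/mol; the same structures, those optimised at B3LYP-D3(BJ)/def2-SVP, are used at both levels.

At B3LYP-D3(BJ)/def2-SVP the methoxy member shows a reaction energy of -32.3 kcal/mol, the cyanomethyl member one of -30.3 kcal/mol; the methoxy member's reaction energy is the lower of the two, by 2.0 kcal/mol.

For the reaction energy at ωB97M-V/def2-TZVP the calculation returns -38.3 kcal/mol for the methoxy member and -35.7 kcal/mol for the cyanomethyl member: a difference of 2.6 kcal/mol, and the methoxy member lies lower.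

The difference, the cyanomethyl member's reaction energy less the methoxy member's, is itself a reaction energy: that of a formal exchange, the cyanomethyl member's reaction run forwards and the methoxy member's run backwards.

The shifts from B3LYP-D3(BJ)/def2-SVP to ωB97M-V/def2-TZVP are -6.0 kcal/mol (the methoxy member) and -5.4 kcal/mol (the cyanomethyl member): the difference goes from +2.0 kcal/mol to +2.6 kcal/mol, a change of 0.6 kcal/mol.

Within the class (278 counted pairs from 342 reactions), a reaction energy shifts by 3.6 kcal/mol in the median, a difference by 0.8 kcal/mol (sizes only); eight in ten differences change by 1.7 kcal/mol at most; a lower member can be named at B3LYP-D3(BJ)/def2-SVP in 191 pairs: at ωB97M-V/def2-TZVP the same member is lower in 161, the other in 1, and the call is too close in 29; this pair was itself counted.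

For one more pair from the class, no correction is applied: the difference at B3LYP-D3(BJ)/def2-SVP is taken over at ωB97M-V/def2-TZVP, and eight times out of ten that misses by 1.7 kcal/mol or less; the lower member stays the lower in 161 of 191 pairs that can be ranked; the 0.8 kcal/mol of a difference compares with 3.6 kcal/mol for a reaction energy on its own: at least double; the counts compare one setting with the other and give no verdict on either level.

Carried over unchanged, this pair's difference would be off by 0.6 kcal/mol, within the 1.7 kcal/mol allowed; and the methoxy member keeps the lower reaction energy from B3LYP-D3(BJ)/def2-SVP to ωB97M-V/def2-TZVP.

How often such an estimate holds was counted on some computed cases of the class; for further cases it may hold less often.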